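Start with the drawings. The two diazo partners are `[N-:7]=[N+:1]=[CH:9]c1ccccc1` and `CN(C)C(=O)[CH:9]=[N+:1]=[N-:7]`, and both meet the same alkyne, `C#CCC`. One carries a phenyl group and the other a dimethylcarbamoyl group, each bonded directly to the diazo carbon C9. Apart from that group, the two reactions are drawn alike. The phenyl reaction, with its reacting atoms labelled, is `c1ccc([CH:9]=[N+:1]=[N-:7])cc1.CC[C:4]#[CH:6]>>CC[C:4]1=[CH:6][C@H:9](c2ccccc2)[N:1]=[N:7]1`. C9 is bonded to N1, and N7 is the terminal nitrogen. In the alkyne, C6 is the terminal carbon and C4 is the internal carbon carrying the ethyl group. Two bonds form, C9-C6 and N7-C4, while C9-N1 drops to a single bond and C4-C6 drops from a triple to a double bond. The changed group therefore sits on an atom that gains a bond.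

The forecaster reasoned that the filled orbital of the diazo partner would interact mainly with the empty orbital of the alkyne. It argued that whatever raised that filled orbital would lower the barrier. A carbonyl group on C9 was expected to pull electron density out of the dipole and to settle the reactant lower through conjugation. Phenyl should also conjugate with C9, but it should not withdraw electrons in the same way. The forecaster concluded that the phenyl barrier would lie below the dimethylcarbamoyl barrier, and it judged that the gap would be clear.

What follows is electronic energy at ωB97M-V/def2-TZVP on geometries from B3LYP-D3(BJ)/def2-SVP in the gas phase, with each barrier counted from the separated molecules, wherever nothing else is named. On the order of the two members, the blind forecast that the phenyl member would have the lower barrier holds: the barrier in electronic energy above the separated molecules at ωB97M-V/def2-TZVP//B3LYP-D3(BJ)/def2-SVP in the gas phase for the phenyl member, 16.9 kcal/mol, is lower than that for the dimethylcarbamoyl member, 21.0 kcal/mol. The blind forecast of 4.0 kcal/mol for the gap by which the phenyl member would lie below the other, both barriers taken in electronic energy above the separated molecules at ωB97M-V/def2-TZVP//B3LYP-D3(BJ)/def2-SVP in the gas phase, came out 0.1 kcal/mol too small, which counts as a hit. Read from one member to the other, the barrier in electronic energy above the separated molecules at ωB97M-V/def2-TZVP//B3LYP-D3(BJ)/def2-SVP in the gas phase of the dimethylcarbamoyl member lies 4.1 kcal/mol above that of the phenyl member.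

Now the transition states, where the reacting atoms form a ring of five atoms in each member. The carbonyl group of the dimethylcarbamoyl member is s-trans there. Bond orders are Wiberg bond orders in the IAO basis and charges are IAO charges, at B3LYP-D3(BJ)/def2-SVP. For the position along the path, the transition state is early in both members. The atom to ask about next is C9, the one carrying the changed group. At that carbon, the charge on C9 at the transition state of the dimethylcarbamoyl member, -0.17 e, is more negative than that at the transition state of the phenyl member, -0.12 e. Next come the two forming bonds, C9-C6 and N7-C4, and the other reacting atoms. The two members are about the same in the mean share of their change in bond order that the two forming bonds have made, the charge on N7, the charge on C6, the charge on C4 and the synchronicity, all at the transition state.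

Then there is the end of the step, the ring product in each member. For the two products, the reaction energy in electronic energy between the separate, relaxed molecules of the two sides at ωB97M-V/def2-TZVP//B3LYP-D3(BJ)/def2-SVP in the gas phase for the dimethylcarbamoyl member, -50.9 kcal/mol, is higher than that for the phenyl member, -53.4 kcal/mol. For the method that supplied the geometries, the barrier in electronic energy above the separated molecules at B3LYP-D3(BJ)/def2-SVP in the gas phase for the phenyl member, 13.5 kcal/mol, is lower than that for the dimethylcarbamoyl member, 16.2 kcal/mol.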